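Start with what is drawn. The ring of `CC(C)C[C:2]1=[CH:9][CH2:3][C:7](=O)[O:8][CH2:1]1` has six atoms. C2 carries the isobutyl group and is double-bonded to C9, a ring carbon with one hydrogen. C3 is a methylene standing between C9 and the carbonyl carbon C7. C7 is the ester carbon, bound to the ring oxygen O8, and O8 is tied through the methylene C1 back to C2.

In this step, C3-C7 breaks and C1-O8 breaks. C3-C9 rises to a double bond, C2-C1 rises to a double bond, C9-C2 drops to a single bond, and O8-C7 gains double-bond character. Carbon dioxide, `O=C=O`, leaves, and the diene `C=CC(=C)CC(C)C` stays behind.

What should that cost? The forecaster reasoned that this should be a concerted cycloreversion with six electrons moving round the ring. It reasoned that the strong double bonds of departing carbon dioxide should pay back part of the cost of the broken bonds. The forecaster argued that the step should still demand thermal activation, since two sigma bonds would have to stretch in a single geometry. The forecaster expected the gain of a conjugated diene and carbon dioxide to leave the products below the reactant in electronic energy.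

Now for the numbers. Barriers are counted from the reactant at its lowest located minimum; unless something else is named they are given in electronic energy, in the gas phase, at ωB97M-V/def2-TZVP//B3LYP-D3(BJ)/def2-SVP. The calculation finds a 47.0 kcal/mol barrier in electronic energy above the reactant at its lowest located minimum at ωB97M-V/def2-TZVP//B3LYP-D3(BJ)/def2-SVP in the gas phase. For the height of the climb, the blind forecast of 44.0 kcal/mol for the barrier in electronic energy above the reactant at its lowest located minimum at ωB97M-V/def2-TZVP//B3LYP-D3(BJ)/def2-SVP in the gas phase lies 3.0 kcal/mol under the calculated value. The step as a whole comes out with a reaction energy of 2.5 kcal/mol in electronic energy between the separate, relaxed molecules of the two sides at ωB97M-V/def2-TZVP//B3LYP-D3(BJ)/def2-SVP in the gas phase. The blind forecast of -8.0 kcal/mol for the reaction energy in electronic energy between the separate, relaxed molecules of the two sides at ωB97M-V/def2-TZVP//B3LYP-D3(BJ)/def2-SVP in the gas phase lies 10.5 kcal/mol under the calculated value.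

This one saddle point can be quoted in several ways, so I will go through them, starting from the bare electronic energy. Zero-point energy comes in next: going from electronic energy to electronic energy with zero-point energy at B3LYP-D3(BJ)/def2-SVP in the gas phase lowers the barrier, counted from the reactant at its lowest located minimum, by 2.6 kcal/mol, and the result is a 44.4 kcal/mol barrier in electronic energy with zero-point energy above the reactant at its lowest located minimum at ωB97M-V/def2-TZVP//B3LYP-D3(BJ)/def2-SVP in the gas phase. For enthalpy the calculation has a 44.6 kcal/mol barrier in enthalpy above the reactant at its lowest located minimum at ωB97M-V/def2-TZVP//B3LYP-D3(BJ)/def2-SVP in the gas phase. Going from electronic energy to free energy (harmonic, 1 atm) at B3LYP-D3(BJ)/def2-SVP in the gas phase lowers the barrier, counted from the reactant at its lowest located minimum, by 2.7 kcal/mol, which comes to a 44.3 kcal/mol barrier in free energy (harmonic, 1 atm) above the reactant at its lowest located minimum at ωB97M-V/def2-TZVP//B3LYP-D3(BJ)/def2-SVP in the gas phase. Changing the standard state gives a 44.3 kcal/mol barrier in free energy (harmonic, 1 M) above the reactant at its lowest located minimum at ωB97M-V/def2-TZVP//B3LYP-D3(BJ)/def2-SVP in the gas phase.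

The treatment of low modes after Grimme gives each vibration an entropy between that of a harmonic oscillator and that of a free rotor, closer to the rotor the softer the vibration, while zero-point energy and enthalpy stay harmonic. With that treatment the barrier stands as a 44.4 kcal/mol barrier in free energy (low modes after Grimme, 1 atm) above the reactant at its lowest located minimum at ωB97M-V/def2-TZVP//B3LYP-D3(BJ)/def2-SVP in the gas phase. The other standard state gives a 44.4 kcal/mol barrier in free energy (low modes after Grimme, 1 M) above the reactant at its lowest located minimum at ωB97M-V/def2-TZVP//B3LYP-D3(BJ)/def2-SVP in the gas phase.

There is one more place to start the count: the minimum that the path itself reaches at its reactant end. The calculation has a 46.3 kcal/mol barrier in electronic energy above the minimum at the reactant end of the path at ωB97M-V/def2-TZVP//B3LYP-D3(BJ)/def2-SVP in the gas phase.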